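We have the step on the board, `C[C:1](=O)[C@:4]1(C)[CH:3]=[CH:2][C:9](OC(F)(F)F)=[CH:8]1>>C[C:1](=O)[C@H:3]1[C:4](C)=[CH:8][C:9](OC(F)(F)F)=[CH:2]1`, and we begin with what sits where. The ring of the reactant has five carbon atoms. C4 is its saturated carbon, and it carries a methyl group and an acetyl group, whose carbonyl carbon is C1. Next to C4 stands C3, which bears one hydrogen and is double-bonded to C2. The trifluoromethoxy group sits on C9, and C8 lies between C9 and C4.

Now we compare the two sides. C1-C4 breaks and C1-C3 forms. Around the ring, C4-C8 rises to a double bond, C2-C9 rises to a double bond, C3-C2 drops to a single bond and C9-C8 drops to a single bond. The methyl group stays on C4, which is now an alkene carbon, and C3 becomes the saturated ring carbon that holds the acetyl group.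

As drawn, from left to right, this step is a [1,5]-sigmatropic shift of an acyl group around a cyclopentadiene ring.

The forecaster reasoned that an acyl group should migrate well because its carbonyl pi system could interact with the ring pi system in a bridged transition state. It expected a barrier below that of a methyl migration. It judged the trifluoromethoxy group too remote to change the barrier much. The forecaster reasoned that a methyl group on an alkene carbon would give a more substituted and more stable double bond. It also expected some gain from parting the methyl and acetyl groups onto different ring carbons. It concluded that the shift should release energy.

To put a number on the climb we need a convention: energies are given in electronic energy at ωB97M-V/def2-TZVP//B3LYP-D3(BJ)/def2-SVP in the gas phase and a barrier is counted from the reactant at its lowest located minimum, unless something else is named. For the saddle point the calculation gives a barrier of 22.3 kcal/mol above the reactant at its lowest located minimum, in electronic energy at ωB97M-V/def2-TZVP//B3LYP-D3(BJ)/def2-SVP in the gas phase. The blind forecast of 27.0 kcal/mol for the barrier in electronic energy above the reactant at its lowest located minimum at ωB97M-V/def2-TZVP//B3LYP-D3(BJ)/def2-SVP in the gas phase proved 4.7 kcal/mol too high.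

So where do we count from? The reactant at its lowest located minimum is one starting point, and the minimum at the reactant end of the path is another. The same saddle point then shows a barrier of 21.1 kcal/mol above the minimum at the reactant end of the path, in electronic energy at ωB97M-V/def2-TZVP//B3LYP-D3(BJ)/def2-SVP in the gas phase.

Now the level of theory: keeping the structures of the saddle point and of the minima on both sides as B3LYP-D3(BJ)/def2-SVP gave them, the barrier in electronic energy above the reactant at its lowest located minimum in the gas phase is 19.0 kcal/mol at B3LYP-D3(BJ)/def2-SVP, 18.9 kcal/mol at B3LYP/6-31G(d), 19.0 kcal/mol at B3LYP-D3(BJ)/6-31G(d), 19.9 kcal/mol at B3LYP-D3(BJ)/def2-TZVP and 22.3 kcal/mol at ωB97M-V/def2-TZVP. We take the shifts one at a time. The first of the three concerns the functional and the basis set: set against B3LYP-D3(BJ)/def2-SVP, B3LYP/6-31G(d)//B3LYP-D3(BJ)/def2-SVP moves the barrier, counted from the reactant at its lowest located minimum, by 0.1 kcal/mol: the two values count as about the same; both barriers are in electronic energy in the gas phase. The next keeps the dispersion term: set against B3LYP-D3(BJ)/def2-SVP, B3LYP-D3(BJ)/6-31G(d)//B3LYP-D3(BJ)/def2-SVP moves the barrier, counted from the reactant at its lowest located minimum, by 0.0 kcal/mol: the two values count as about the same; both barriers are in electronic energy in the gas phase. The last of this kind changes the basis set alone: set against B3LYP-D3(BJ)/def2-SVP, B3LYP-D3(BJ)/def2-TZVP//B3LYP-D3(BJ)/def2-SVP moves the barrier, counted from the reactant at its lowest located minimum, by 0.9 kcal/mol: the two values count as about the same; both barriers are in electronic energy in the gas phase.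

Now we replace the medium, four ways. We begin with the polarizable continuum: at B3LYP-D3(BJ)/def2-SVP, in electronic energy, a conductor-like polarizable continuum model of acetonitrile in place of the gas phase moves the barrier, counted from the reactant at its lowest located minimum, by 0.9 kcal/mol: the two values count as about the same. Its partner model comes next: at B3LYP-D3(BJ)/def2-SVP, in electronic energy, the SMD (solvation model based on density) continuum model of acetonitrile in place of the gas phase moves the barrier, counted from the reactant at its lowest located minimum, by 0.7 kcal/mol: the two values count as about the same. We change the solvent: at B3LYP-D3(BJ)/def2-SVP, in electronic energy, a conductor-like polarizable continuum model of toluene in place of the gas phase moves the barrier, counted from the reactant at its lowest located minimum, by 0.5 kcal/mol: the two values count as about the same. The final entry pairs that solvent with the other model: at B3LYP-D3(BJ)/def2-SVP, in electronic energy, the SMD (solvation model based on density) continuum model of toluene in place of the gas phase moves the barrier, counted from the reactant at its lowest located minimum, by 0.3 kcal/mol: the two values count as about the same.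

Where does the step lead? The step ends with a reaction energy that comes to -2.7 kcal/mol between the reactant and the product, each at its lowest located minimum, in electronic energy at ωB97M-V/def2-TZVP//B3LYP-D3(BJ)/def2-SVP in the gas phase. The path shows a reaction energy that comes to -3.9 kcal/mol between the minima at the two ends of the path, in electronic energy at ωB97M-V/def2-TZVP//B3LYP-D3(BJ)/def2-SVP in the gas phase. We also note a reaction energy that comes to -4.0 kcal/mol between the minima at the two ends of the path, in electronic energy at B3LYP-D3(BJ)/def2-SVP in the gas phase. The blind forecast of -4.0 kcal/mol for the reaction energy in electronic energy between the reactant and the product, each at its lowest located minimum at ωB97M-V/def2-TZVP//B3LYP-D3(BJ)/def2-SVP in the gas phase proved 1.3 kcal/mol too low, which counts as a hit.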